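Problem. An azo compound that carries a carboxylic acid group is asked to rearrange in a single step: `C/[N:6]=[N:4]/C[C:2](=O)[OH:5]>>C[N:6]([N:4]1C[C:2]1=O)[OH:5]`. How high is the barrier, and how long are the three forming and breaking bonds at the transition state? For the convention of the answer: unless something else is named, an energy here is an electronic energy at B3LYP-D3(BJ)/def2-SVP in the gas phase, and a barrier is counted from the minimum at the reactant end of the path.

Solution. Start with the drawn structures. In `C/[N:6]=[N:4]/C[C:2](=O)[OH:5]` the azo nitrogen N4 sits one methylene group away from the carboxyl carbon C2. The hydroxyl oxygen O5 is bonded to C2, and the methyl group stands on N6. In `C[N:6]([OH:5])[N:4]1C[C:2]1=O` a three-membered ring holds N4, the methylene carbon and C2, and the hydroxyl group has moved to N6. So C2-N4 forms, O5-N6 forms and C2-O5 breaks. The reacting atoms C2, N4, N6 and O5 make a ring of four at the transition state.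

What would one expect from this alone? The forecaster reasoned that a strong carbon-oxygen bond is given up for a weak nitrogen-oxygen bond and a small ring that carries a carbonyl group. It reasoned that the hydroxyl oxygen must swing across to N6 while N4 turns back onto C2, so the chain would have to twist. The forecaster judged that neither the methyl group nor the acid group should help the migrating oxygen. The barrier was therefore expected to be very high, beyond those of ordinary pericyclic steps. The forecaster pictured a late transition state, so the carbon-oxygen bond should already be long there. The new oxygen-nitrogen contact was expected to be somewhat shorter than that, yet still beyond its final length.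

Now the computed saddle point. The climb comes out as a barrier of 99.6 kcal/mol in electronic energy above the minimum at the reactant end of the path at B3LYP-D3(BJ)/def2-SVP in the gas phase. On the height of that climb, the blind forecast of 62.0 kcal/mol for the barrier in electronic energy above the minimum at the reactant end of the path at B3LYP-D3(BJ)/def2-SVP in the gas phase lies 37.6 kcal/mol under the calculated value. The optimised structure has C2-N4 at 1.70 Å and O5-N6 at 1.76 Å and C2-O5 at 1.95 Å at the transition state. For the bond to nitrogen: the forecast of 1.85 Å for O5-N6 is 0.09 Å longer than the calculated value and counts as a hit. The forecast of 2.05 Å for C2-O5 is 0.10 Å longer than the calculated value and counts as a hit.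

In short: a barrier of 99.6 kcal/mol in electronic energy above the minimum at the reactant end of the path at B3LYP-D3(BJ)/def2-SVP in the gas phase; C2-N4 at 1.70 Å and O5-N6 at 1.76 Å and C2-O5 at 1.95 Å at the transition state.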